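Let us begin with what the forecaster had in front of it: the drawn structures and the bonds that change, and none of the calculation's numbers. We put the reaction on the board: `O=C1CC[N+:3](=[CH2:9])[N-:2]1.CC(=O)OCC[C:5]#[CH:8]>>CC(=O)OCC[C:5]1=[CH:8][CH2:9][N:3]2CCC(=O)[N:2]21`. The step drawn here, read from left to right, is a 1,3-dipolar cycloaddition of an azomethine imine to an alkyne. Partner A is `[CH2:9]=[N+:3]1CCC(=O)[N-:2]1`, which bears N2, N3 and C9, and partner B is `[CH:8]#[C:5]CCOC(C)=O`, which bears C5 and C8.

Take a moment with the drawing. Partner A is a five-membered ring that holds a carbonyl group. Its N3 carries a formal plus charge and a double bond to the methylene C9, and its N2 carries a formal minus charge and sits next to the carbonyl carbon. Partner B is a terminal alkyne: C8 bears the hydrogen, and C5 bears a two-carbon chain that ends in the ester group. Two bonds form, C9-C8 and N2-C5. C9-N3 drops to a single bond, and C5 and C8 stay joined by a double bond in the product.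

Now the forecaster's reasoning, starting with the two new bonds. The forecaster reasoned that the terminal alkyne carbon C8 should be the nucleophilic partner of the electrophilic iminium carbon C9. It thought that this carbon-carbon pair would have the better frontier orbital match. The forecaster expected C9-C8 to be the more advanced bond at the transition state. It reasoned that N2-C5 should trail, with the substituted alkyne carbon on one side and a nitrogen lone pair drawn into the carbonyl on the other.

The forecaster judged that both forming bonds would still be long and that the alkyne would be only slightly bent. The forecaster concluded that the transition state would be central.

For the barrier, the forecaster reasoned that the carbonyl should stabilize the dipole and raise the climb. It thought this alkyne would be a somewhat reluctant partner. The forecaster assumed that the ring would lock the dipole in a reactive geometry at no conformational cost. The forecaster inferred a single value for the barrier from these points.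

We turn to the calculation, and we take the geometry of the transition state to begin with. The optimised structure has C9-C8 measuring 2.13 Å at the transition state. The forecast of 2.20 Å for C9-C8 was 0.07 Å too long, which counts as a hit. At the nitrogen end of the dipole we find N2-C5 measuring 2.41 Å. The forecast of 2.45 Å for N2-C5 was 0.04 Å too long, which counts as a hit. For scale, the path finishes with C9-C8 measuring 1.51 Å at the product end of the path and N2-C5 measuring 1.40 Å.

We now put the ruler down, and from here on charges are IAO charges and bond orders are Wiberg bond orders in the IAO basis, at B3LYP-D3(BJ)/def2-SVP. The two new bonds show a C9-C8 bond order of 0.37 at the transition state and an N2-C5 bond order of 0.20. The computed structure also carries a C9-N3 bond order of 1.40 and a C8-C5 bond order of 2.51, in the dipole and the alkyne. Between the partners we have a net charge of 0.00 e on partner A at the transition state and a net charge of 0.00 e on partner B at the transition state.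

How far have the two new bonds come? C9-C8 stands at 35% of its change in bond order at the transition state, and N2-C5 stands at 19% of its change in bond order. The two forming bonds have made 27% of their change in bond order on average. As a single measure, the forming bonds have a synchronicity of 0.70 at the transition state. Along the path the bonds change in one stage. The blind forecast that the transition state would be central does not hold: this is an early transition state.

We come to the energies, and here is the convention: unless the sentence names something else, read every energy as electronic energy at ωB97M-V/def2-TZVP on geometries from B3LYP-D3(BJ)/def2-SVP in the gas phase and every barrier as measured from the complex of the two partners. What does it cost to distort each partner? The electronic distortion energy of partner A at B3LYP-D3(BJ)/def2-SVP in the gas phase, 12.3 kcal/mol, is smaller than that of partner B, 14.8 kcal/mol. Once they meet, the calculation finds an electronic interaction energy of -28.1 kcal/mol between the two distorted partners at the transition state at B3LYP-D3(BJ)/def2-SVP in the gas phase. Over the whole step there is a -49.1 kcal/mol reaction energy at ωB97M-V/def2-TZVP//B3LYP-D3(BJ)/def2-SVP in the gas phase, in electronic energy, between the minima at the two ends of the path. And the height of the pass? In the calculation this step has a barrier of 18.3 kcal/mol at ωB97M-V/def2-TZVP//B3LYP-D3(BJ)/def2-SVP in the gas phase, in electronic energy, above the complex of the two partners. The blind forecast of 18.0 kcal/mol for the barrier in electronic energy above the complex of the two partners at ωB97M-V/def2-TZVP//B3LYP-D3(BJ)/def2-SVP in the gas phase was 0.3 kcal/mol too low, which counts as a hit.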